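`CC[C:4](=[O:7])/[CH:5]=[C:2](/C)[O:1][C:9](=O)c1ccc(Cl)cc1>>CC/[C:4]([O:7][C:9](=O)c1ccc(Cl)cc1)=[CH:5]/[C:2](C)=[O:1]`

`CC[C:4](=[O:7])/[CH:5]=[C:2](/C)[O:1][C:9](=O)c1ncco1>>CC/[C:4]([O:7][C:9](=O)c1ncco1)=[CH:5]/[C:2](C)=[O:1]`

As drawn, from left to right, either reaction is a 1,5-shift of an acyl group between the two oxygens of an enol ester of a 1,3-dicarbonyl compound.

Both members share one six-carbon backbone: a chain with an ethyl group on C4 and a methyl group on C2, and C5 between those two carbons. In both starting materials C4 is a ketone carbon, double-bonded to O7, and C5 and C2 are joined by a double bond. O1 stands on C2 and links it to C9, the carbonyl carbon of the ester. The bond change is common to both as well: O7-C9 forms and O1-C9 breaks, which hands the acyl group from one oxygen of the chain to the other. Along the chain, C4-C5 rises to a double bond, C2-O1 rises to a double bond, O7-C4 drops to a single bond and C5-C2 drops to a single bond. What differs is the group on C9, the carbon that gains one oxygen and loses another. That group stands directly on a reacting atom. The 4-chlorophenyl member carries a six-membered carbon ring there, with chlorine on the ring carbon opposite the attachment. The oxazol-2-yl member carries a five-membered ring of three carbons, one nitrogen and one oxygen, attached through the carbon between nitrogen and oxygen. Each product is again an enol ester, now with O7 as its ester oxygen on C4, beside the ethyl group, and with O1 as the ketone oxygen on C2, beside the methyl group.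

Which barrier is the lower is said only for gaps over 1.0 kcal/mol; the zero of both barriers is the reactant at its lowest located minimum; electronic energy and the gas phase apply to every barrier here; the geometries come from B3LYP-D3(BJ)/def2-SVP for both levels.

At B3LYP/def2-SVP the barrier is 15.6 kcal/mol for the 4-chlorophenyl member and 14.5 kcal/mol for the oxazol-2-yl member; the gap is 1.1 kcal/mol, and the lower barrier is the oxazol-2-yl member's.

At B3LYP-D3(BJ)/def2-SVP the calculation gives 15.4 kcal/mol for the 4-chlorophenyl member and 14.4 kcal/mol for the oxazol-2-yl member; the gap, 1.0 kcal/mol, is too close to call.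

From B3LYP/def2-SVP to B3LYP-D3(BJ)/def2-SVP the 4-chlorophenyl member's barrier moves by -0.2 kcal/mol and the oxazol-2-yl member's by -0.1 kcal/mol; with its sign, as the oxazol-2-yl member's barrier less the 4-chlorophenyl member's, the gap reads -1.1 kcal/mol and then -1.0 kcal/mol: a move of 0.1 kcal/mol.

Over 311 counted pairs, made of 235 reactions of this class, a gap moves by 0.2 kcal/mol in the median where a barrier moves by 0.6 kcal/mol (sizes alone), and by 1.0 kcal/mol or less in eight pairs of ten; the order that is called at B3LYP/def2-SVP, in 179 pairs, stands at B3LYP-D3(BJ)/def2-SVP in 159, is turned round in none and is too close to call in 20; this pair is one of those counted.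

Should a further pair of this class come up, the gap at B3LYP-D3(BJ)/def2-SVP is usually found within 1.0 kcal/mol of the gap at B3LYP/def2-SVP; the barriers themselves move at least twice as far: 0.6 kcal/mol in the median against 0.2 kcal/mol; none of these numbers says how accurate either level is.

Worked on this pair: a move of 0.1 kcal/mol, within the allowance of 1.0 kcal/mol; the order of the two is called at B3LYP/def2-SVP and too close to call at B3LYP-D3(BJ)/def2-SVP.

How often such an estimate holds was counted on some computed cases of the class; for further cases it may hold less often.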